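Which bonds change in the step `C[C:7](=[CH2:4])[CH2:6][S@@:9](C)=[N:5]C(=O)c1ccc(Cl)cc1>>C[C:7]([CH2:4][N:5](C(=O)c1ccc(Cl)cc1)[S:9]C)=[CH2:6]`, and what reaction energy belongs to it? A para-chlorobenzoyl group sits on N5, a methyl group on S9, and a further methyl group on C7, the central carbon of the allyl unit. The left side is one molecule, a sulfilimine whose sulfur S9 is drawn as a stereocentre, and the right side is one molecule as well, a sulfenamide whose S9 carries no stereo mark. The step drawn here, read from left to right, is a [2,3] rearrangement of an allyl sulfilimine to an N-allyl sulfenamide. In the sulfilimine the five atoms C4, C7, C6, S9 and N5 form an open chain in that sequence, with C4 and N5 as its two ends and no bond between them. C4 is a terminal methylene carbon, joined to C7 by the drawn double bond, and C6 is a methylene carbon joined to S9. On the product side the two ends of that chain are linked: C4-N5 forms, and the allyl unit is bonded to nitrogen through C4. C6-S9 breaks, and the sulfur-nitrogen bond, drawn double in the sulfilimine, is drawn single in the sulfenamide. C4-C7 drops to a single bond and C7-C6 rises to a double bond, so the terminal methylene carbon of the sulfenamide is C6. Throughout this class one molecule becomes another; the two reaction energies told here are taken between the reactant and the product, each at its lowest located minimum, as the product side's energy less the reactant side's; the geometries, the harmonic frequencies and the energies all come from one level, B3LYP-D3(BJ)/def2-SVP in the gas phase. This step's reaction energy is -21.2 kcal/mol in electronic energy and -20.5 kcal/mol with zero-point energy: a correction of +0.7 kcal/mol. The correction is a change in zero-point energy, the energy that every vibration keeps even at absolute zero: as many molecules leave as entered, and what changes is how stiff the vibrations are. Over all 17,607 computed steps in which one molecule becomes another, whatever their class, none larger than 26 non-hydrogen atoms, the corrections have 0.0 kcal/mol as their median, and four in five of them lie from -0.9 kcal/mol to +1.9 kcal/mol; without a class to go by, the rule by the count of molecules gives the estimate: the electronic reaction energy itself, with a margin of 1.9 kcal/mol. Taken by itself, this class has 70 counted steps with a median correction of +1.1 kcal/mol, and +0.6 kcal/mol to +1.3 kcal/mol holds four in five; this step's own correction lies inside that range. For a further step of the class: add 1.1 kcal/mol to its electronic reaction energy to obtain the one with zero-point energy; margin 0.5 kcal/mol, that range's farthest reach from its median, which covers at least four in five of the counted steps; the margins told here describe the correction's spread, not the reaction energy's accuracy. This step by the count of molecules: -21.2 kcal/mol unchanged, against -20.5 kcal/mol from the calculation, a gap of 0.7 kcal/mol, inside the count's margin of 1.9 kcal/mol. The class's rule on this step: -21.2 kcal/mol plus 1.1 kcal/mol gives -20.1 kcal/mol, which lies 0.4 kcal/mol from the computed -20.5 kcal/mol, inside the class's margin of 0.5 kcal/mol; here the class's rule comes nearer. Oxidised sulfur needs a larger basis than def2-SVP. B3LYP-D3(BJ)/def2-SVP puts this step's electronic reaction energy too low: on the same geometries ωB97M-V/def2-TZVP gives -14.7 kcal/mol.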